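`COC(=O)c1ccc[n:2][c:8]1[N:7]=[N+:9]=[N-:6]`

A: Start with the pyridine ring. The ring nitrogen N2 sits next to C8, and C8 carries the azide group through N7, with N9 in the middle of that chain and N6 at its end. The third neighbour of C8 is the ring carbon that bears the methyl ester group.

B: Write out the step.

A: As drawn it is `COC(=O)c1ccc[n:2][c:8]1[N:7]=[N+:9]=[N-:6]>>COC(=O)c1ccc[n:2]2[c:8]1[n:7][n:9][n:6]2`. N2-N6 is the new bond, and it closes a ring of five atoms: N2, C8, N7, N9 and N6. That ring shares the edge between N2 and C8 with the pyridine ring, and the ester group stays on its ring carbon, next to C8.

B: How many molecules take part?

A: One on each side: the step joins two atoms of the same molecule.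

As drawn, from left to right, this step is an azide-tetrazole ring closure.

B: Where was the geometry found?

A: The saddle point and the minima on both sides were optimised at B3LYP-D3(BJ)/def2-SVP in the gas phase. The other three levels are single points on those structures.

B: Then the questions are open. What does going to each of those levels do to the barrier? How high is the barrier at each? And what is the energy of the product side against the reactant?

A: Take them in that order. Barriers are counted from the reactant at its lowest located minimum; unless something else is named they are given in electronic energy, in the gas phase, at B3LYP-D3(BJ)/def2-SVP.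

B: Begin with the level that changes the basis set alone.

A: In electronic energy in the gas phase, the change from B3LYP-D3(BJ)/def2-SVP to B3LYP-D3(BJ)/6-31G(d)//B3LYP-D3(BJ)/def2-SVP lowers the barrier, counted from the reactant at its lowest located minimum, by 2.6 kcal/mol.

B: Now another functional, on the basis set of the geometry's own level.

A: In electronic energy in the gas phase, the change from B3LYP-D3(BJ)/def2-SVP to PBE0-D3(BJ)/def2-SVP//B3LYP-D3(BJ)/def2-SVP moves the barrier, counted from the reactant at its lowest located minimum, by 0.3 kcal/mol, which counts as about the same.

B: And the level that changes functional and basis set at once?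

A: In electronic energy in the gas phase, the change from B3LYP-D3(BJ)/def2-SVP to ωB97X-D/def2-TZVP//B3LYP-D3(BJ)/def2-SVP raises the barrier, counted from the reactant at its lowest located minimum, by 1.2 kcal/mol.

B: Those are the shifts. What are the barriers themselves?

A: Keeping the structures of the saddle point and of the minima on both sides as B3LYP-D3(BJ)/def2-SVP gave them, the barrier in electronic energy above the reactant at its lowest located minimum in the gas phase is 20.5 kcal/mol at B3LYP-D3(BJ)/def2-SVP, 17.9 kcal/mol at B3LYP-D3(BJ)/6-31G(d), 20.8 kcal/mol at PBE0-D3(BJ)/def2-SVP and 21.7 kcal/mol at ωB97X-D/def2-TZVP.

B: Now the two ends of the step, in the same order of levels, starting from the geometry's own.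

A: The calculation has a reaction energy of 0.5 kcal/mol in electronic energy between the separate, relaxed molecules of the two sides at B3LYP-D3(BJ)/def2-SVP in the gas phase.

B: And with the basis set changed?

A: Beside it stands a reaction energy of -2.9 kcal/mol in electronic energy between the separate, relaxed molecules of the two sides at B3LYP-D3(BJ)/6-31G(d)//B3LYP-D3(BJ)/def2-SVP in the gas phase.

B: The next level?

A: Next comes a reaction energy of -3.8 kcal/mol in electronic energy between the separate, relaxed molecules of the two sides at PBE0-D3(BJ)/def2-SVP//B3LYP-D3(BJ)/def2-SVP in the gas phase.

B: And the remaining one?

A: The last of the four is a reaction energy of -4.2 kcal/mol in electronic energy between the separate, relaxed molecules of the two sides at ωB97X-D/def2-TZVP//B3LYP-D3(BJ)/def2-SVP in the gas phase.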